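`CN(C)C(=O)[C:7]1=[CH:8][C@@H:4]([SiH3:5])[CH:1]=[CH:9]1`

The molecule is built on a five-membered carbon ring. The silyl group, Si5, sits on C4, the one saturated ring carbon, which also carries a hydrogen. C4 has C8 and C1 as its ring neighbours, and each of these is drawn with a double bond leading onward, C8 to C7 and C1 to C9. The dimethylamide group stands on C7, which is bonded to C8 and C9.

As drawn, the step is `CN(C)C(=O)[C:7]1=[CH:8][C@@H:4]([SiH3:5])[CH:1]=[CH:9]1>>CN(C)C(=O)[C:7]1=[CH:9][C@H:1]([SiH3:5])[CH:4]=[CH:8]1`. As drawn, from left to right, this step is a [1,5]-sigmatropic shift of a silyl group around a cyclopentadiene ring.

Comparing the two sides, Si5-C1 forms and Si5-C4 breaks. C4-C8 and C9-C7 each rise to a double bond, while C1-C9 and C7-C8 each drop to a single bond.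

The forecaster reasoned that the long, polarizable bonds of silicon should let the group bond to both termini at once. It reasoned that the carbonyl should stabilize partial negative character on the ring during the migration. The forecaster expected this to trim the barrier a little below that of the parent system. The forecaster reasoned that the amide would lie two positions from the saturated carbon on either side. It concluded that reactant and product should be mirror images and that the step should be thermoneutral.

Unless something else is named, an energy here is an electronic energy at ωB97M-V/def2-TZVP on geometries from B3LYP-D3(BJ)/def2-SVP in the gas phase, and a barrier is counted from the reactant at its lowest located minimum. For this step the calculation arrives at a barrier in electronic energy above the reactant at its lowest located minimum at ωB97M-V/def2-TZVP//B3LYP-D3(BJ)/def2-SVP in the gas phase that comes to 12.1 kcal/mol. The blind forecast of 13.0 kcal/mol for the barrier in electronic energy above the reactant at its lowest located minimum at ωB97M-V/def2-TZVP//B3LYP-D3(BJ)/def2-SVP in the gas phase lies 0.9 kcal/mol over the calculated value and counts as a hit.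

The first correction yields a barrier in electronic energy with zero-point energy above the reactant at its lowest located minimum at ωB97M-V/def2-TZVP//B3LYP-D3(BJ)/def2-SVP in the gas phase that comes to 11.9 kcal/mol. Next comes a barrier in enthalpy above the reactant at its lowest located minimum at ωB97M-V/def2-TZVP//B3LYP-D3(BJ)/def2-SVP in the gas phase that comes to 11.5 kcal/mol. The harmonic treatment of the free energy then gives a barrier in free energy (harmonic, 1 atm) above the reactant at its lowest located minimum at ωB97M-V/def2-TZVP//B3LYP-D3(BJ)/def2-SVP in the gas phase that comes to 12.5 kcal/mol. Alongside these barriers, going from electronic energy to free energy (harmonic, 1 atm) at B3LYP-D3(BJ)/def2-SVP in the gas phase moves the barrier, counted from the reactant at its lowest located minimum, by 0.3 kcal/mol, which counts as about the same.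

The treatment of low modes after Grimme gives each vibration an entropy between that of a harmonic oscillator and that of a free rotor, closer to the rotor the softer the vibration, while zero-point energy and enthalpy stay harmonic. This treatment leads to a barrier in free energy (low modes after Grimme, 1 atm) above the reactant at its lowest located minimum at ωB97M-V/def2-TZVP//B3LYP-D3(BJ)/def2-SVP in the gas phase that comes to 12.4 kcal/mol. A change of standard state brings a barrier in free energy (harmonic, 1 M) above the reactant at its lowest located minimum at ωB97M-V/def2-TZVP//B3LYP-D3(BJ)/def2-SVP in the gas phase that comes to 12.5 kcal/mol. With the low modes treated after Grimme, the same standard state brings a barrier in free energy (low modes after Grimme, 1 M) above the reactant at its lowest located minimum at ωB97M-V/def2-TZVP//B3LYP-D3(BJ)/def2-SVP in the gas phase that comes to 12.4 kcal/mol.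

The geometries can also be kept while the method is exchanged. On the geometries optimised at B3LYP-D3(BJ)/def2-SVP, the saddle point's and those of the minima on both sides, the barrier in electronic energy above the reactant at its lowest located minimum in the gas phase comes to 13.9 kcal/mol at B3LYP-D3(BJ)/def2-SVP, 14.5 kcal/mol at B3LYP/6-31G(d), 11.3 kcal/mol at PBE0-D3(BJ)/def2-SVP, 13.2 kcal/mol at ωB97X-D/def2-TZVP and 12.1 kcal/mol at ωB97M-V/def2-TZVP. Taking each method in turn, in electronic energy in the gas phase, the change from B3LYP-D3(BJ)/def2-SVP to B3LYP/6-31G(d)//B3LYP-D3(BJ)/def2-SVP moves the barrier, counted from the reactant at its lowest located minimum, by 0.6 kcal/mol, which counts as about the same. Likewise, in electronic energy in the gas phase, the change from B3LYP-D3(BJ)/def2-SVP to ωB97X-D/def2-TZVP//B3LYP-D3(BJ)/def2-SVP moves the barrier, counted from the reactant at its lowest located minimum, by 0.7 kcal/mol, which counts as about the same. On the same footing, in electronic energy in the gas phase, the change from B3LYP-D3(BJ)/def2-SVP to PBE0-D3(BJ)/def2-SVP//B3LYP-D3(BJ)/def2-SVP lowers the barrier, counted from the reactant at its lowest located minimum, by 2.6 kcal/mol.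

The step ends in a reaction energy in electronic energy between the minima at the two ends of the path at ωB97M-V/def2-TZVP//B3LYP-D3(BJ)/def2-SVP in the gas phase that comes to 0.0 kcal/mol. The geometry method gives a reaction energy in electronic energy between the minima at the two ends of the path at B3LYP-D3(BJ)/def2-SVP in the gas phase that comes to 0.4 kcal/mol. The calculation also holds a reaction energy in electronic energy between the separate, relaxed molecules of the two sides at ωB97M-V/def2-TZVP//B3LYP-D3(BJ)/def2-SVP in the gas phase that comes to 0.0 kcal/mol. The blind forecast of 0.0 kcal/mol for the reaction energy in electronic energy between the separate, relaxed molecules of the two sides at ωB97M-V/def2-TZVP//B3LYP-D3(BJ)/def2-SVP in the gas phase is exactly the calculated value and counts as a hit.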